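`COc1cccc([C@@H:4]([CH3:2])[O:1][CH:7]=[O:5])c1>>COc1cccc([CH:4]=[CH2:2])c1.[O:1]=[CH:7][OH:5]`

`CC(=O)c1ccc([C@@H:4]([CH3:2])[O:1][CH:7]=[O:5])cc1>>CC(=O)c1ccc([CH:4]=[CH2:2])cc1.[O:1]=[CH:7][OH:5]`

Read from left to right, both reactions drawn here are of one class: each is an ester pyrolysis (syn elimination of an acid from a carboxylic or carbonic ester).

The single change between the two structures is the aryl group on C4: a 3-methoxyphenyl group in the 3-methoxyphenyl member and a 4-acetylphenyl group in the 4-acetylphenyl member. Each reactant is a formate ester. Its formyl carbon C7 bears the carbonyl oxygen O5 and the ester oxygen O1, and O1 is joined to C4, which also carries one hydrogen, the methyl carbon C2 and the aromatic ring. In both reactions the H2-C2 bond breaks, the H2-O5 bond forms and the C4-O1 bond breaks, all in the same step. As drawn, C2-C4 rises to a double bond, O1-C7 rises to a double bond and C7-O5 drops to a single bond. The aromatic ring stands directly on C4, an atom whose bond to O1 breaks. The methoxy group sits meta to the ring carbon attached to C4, the acetyl group para to it; both lie further off from the reacting atoms, on the ring. The products are formic acid, with O1 as its carbonyl oxygen and the former H2 on O5, and a styrene, whose vinyl group is C4 and C2, carrying the same ring substituent as its reactant.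

A gap is called only where it is larger than 1.0 kcal/mol; one set of geometries, from B3LYP-D3(BJ)/def2-SVP, serves both kinds of energy, and the harmonic frequencies come from there too; the level and the medium stay the same throughout: B3LYP-D3(BJ)/def2-SVP, in the gas phase; either member's barrier starts from the reactant at its lowest located minimum; a free energy here means 298.15 K and an ideal gas at 1 atm for every molecule. In electronic energy, the 3-methoxyphenyl member has a barrier of 42.8 kcal/mol and the 4-acetylphenyl member one of 43.8 kcal/mol: the two lie 1.0 kcal/mol apart, too close to call. In free energy one finds a barrier of 37.5 kcal/mol for the 3-methoxyphenyl member and of 39.1 kcal/mol for the 4-acetylphenyl member, a gap of 1.6 kcal/mol with the 3-methoxyphenyl member as the lower. Going from electronic energy to free energy, the barrier of the 3-methoxyphenyl member moves by -5.3 kcal/mol, that of the 4-acetylphenyl member by -4.7 kcal/mol; the gap between the two, counted as the 4-acetylphenyl member's barrier less the 3-methoxyphenyl member's, changes from +1.0 kcal/mol to +1.6 kcal/mol, by 0.6 kcal/mol. Over 204 counted pairs, made of 220 reactions of this class, the median size of a barrier's move is 4.7 kcal/mol, that of a gap's move 0.5 kcal/mol; 1.2 kcal/mol or less is the move of eight gaps in ten; where the gap is called in electronic energy, in 146 pairs, the order holds in free energy in 135, turns in none and is too close to call in 11; the class's count takes in this pair too. Where a further pair of the class comes in, what the gap is in electronic energy serves as the estimate in free energy, and eight of ten stay within 1.2 kcal/mol of that; against a gap's 0.5 kcal/mol, a barrier's own median move is 4.7 kcal/mol: twice as much or more; how true the harmonic treatment is lies outside these numbers. With 0.6 kcal/mol, the move of this pair's gap lies within the allowance of 1.2 kcal/mol; too close to call in electronic energy, the pair's order is called in free energy: the 3-methoxyphenyl member has the lower barrier.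

How often such an estimate holds was counted on some computed cases of the class; for further cases it may hold less often.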